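How does the step `CC(O)[C:9]([OH:7])([NH:4][CH:3]=[O:10])[CH2:8]N>>CC(O)[C:9](=[O:7])[NH:4][CH:3]([OH:10])[CH2:8]N` run, bond by bond, and how high is its barrier?

C9 in the reactant carries the hydroxyl group O7-H7, the aminomethyl carbon C8, the amide nitrogen N4 and a carbon side chain with a secondary alcohol. N4 in turn carries the formyl group, with C3 double-bonded to O10, so C3 and C9 stand on either side of N4. In the drawn structures two bonds form and two break: C3-C8 forms and O10-H7 forms, while C8-C9 breaks and O7-H7 breaks. C9-O7 rises to a double bond, and C3-O10 drops to a single bond. C9 thus ends as an amide carbonyl carbon, and C3 ends bearing the hydroxyl group O10-H7 and the aminomethyl carbon.

From these structures one would expect an isomerisation between two very similar species, with a small overall energy change. The forecaster reasoned that nothing would pull the transition state toward either end, and it expected that state to be central. The forecaster reasoned that the light proton H7 would move readily from O7 to O10. It expected O10-H7 to change before C8-C9, and it expected the heavy-atom shift of C8 from C9 to C3 to come only then. That would give one transition state on a path of two distinguishable stages. The forecaster judged a four-centre carbon migration through a nitrogen bridge to be intrinsically costly, and it expected a high barrier despite the easy proton route.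

For the numbers, the level is B3LYP-D3(BJ)/def2-SVP in the gas phase and the energies are given in electronic energy, unless something else is named; a barrier is counted from the minimum at the reactant end of the path. Throughout, by bond order is meant the Wiberg bond order in the IAO basis.

Where does the transition state lie? The transition state lies at 46% of the stretch of the path in which the bonds change. The atoms to watch there are C8 and H7. At 46% of the stretch of the path in which the bonds change the electronic energy at B3LYP-D3(BJ)/def2-SVP in the gas phase is 78.5 kcal/mol above the minimum at the reactant end of the path, with C3-C8 at 2.34 Å (bond order 0.25), O10-H7 at 1.06 Å (0.62), C8-C9 at 2.16 Å (0.40), O7-H7 at 1.50 Å (0.23). The blind forecast that the transition state would be central holds: judged by how far the bond changes have come at the transition state, 59% on average (under 40% early, over 60% late), the transition state is central; the per cent of the stretch says where it lies on the way, which is another measure.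

How high is the barrier? The calculation arrives at a barrier of 82.8 kcal/mol in electronic energy above the minimum at the reactant end of the path at ωB97M-V/def2-TZVP//B3LYP-D3(BJ)/def2-SVP in the gas phase. The path itself shows a barrier of 78.5 kcal/mol in electronic energy above the minimum at the reactant end of the path at B3LYP-D3(BJ)/def2-SVP in the gas phase. The blind forecast of 42.0 kcal/mol for the barrier in electronic energy above the minimum at the reactant end of the path at B3LYP-D3(BJ)/def2-SVP in the gas phase came out 36.5 kcal/mol too low.

Do the bonds change together or one after the other? Along the path O7-H7 changes before C3-C8, and along the path O7-H7 and O10-H7 change together. O7-H7 is half changed at 32% of the stretch of the path in which the bonds change; C3-C8 is half changed at 63% of that stretch. The blind forecast that the path would run in two stages does not hold: along the path the bonds change in one stage. The sequence: the forecast that O10-H7 would change before C8-C9 along the path stays open: the calculation does not settle it.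

Then the bonds to look at are C3-C8 and O7-H7: at 75% of the stretch of the path in which the bonds change the electronic energy at B3LYP-D3(BJ)/def2-SVP in the gas phase is 64.2 kcal/mol above the minimum at the reactant end of the path, with C3-C8 at 2.12 Å (bond order 0.62), O10-H7 at 0.99 Å (0.74), C8-C9 at 2.38 Å (0.09), O7-H7 at 1.68 Å (0.12). The point at 75% of that stretch is not the path's end: its energy stands 65.5 kcal/mol above the minimum at the product end of the path. The step has a -1.3 kcal/mol reaction energy in electronic energy between the minima at the two ends of the path at B3LYP-D3(BJ)/def2-SVP in the gas phase.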